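The question set is to follow the reaction of a cyclic sulfide with an alkyl chloride along its path, from the reactant end to the product end, and to state where the transition state lies and how high the barrier stands.

At the reactant end of the path stand the two molecules on the left of this scheme: `C1CC[S:7]C1.CC[C@H](C)[CH2:5][Cl:9]>>CC[C@H](C)[CH2:5][S+:7]1CCCC1.[Cl-:9]`. As drawn, from left to right, this step is a bimolecular alkylation of a sulfide by an alkyl halide to a sulfonium salt. The sulfide `C1CC[S:7]C1` is a ring of five atoms, four carbons and one sulfur. In the labelled chloride `CC[C@H](C)[CH2:5][Cl:9]`, C5 is a methylene carbon that carries Cl9 and is joined to a carbon bearing a methyl group, an ethyl group and one hydrogen. That neighbouring carbon is a stereocentre, and none of its bonds changes in the step. Sulfur S7 is bonded to its two ring carbons and holds no formal charge. C5 and S7 hold no bond to each other on the left of the scheme, and Cl9 is bonded to C5 alone.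

On the right of the scheme stand the cation `CC[C@H](C)[CH2:5][S+:7]1CCCC1` and the chloride ion `[Cl-:9]`. In that cation S7 bears a positive formal charge and three bonds to carbon, two in the ring and one to C5. Two bonds are at stake: S7-C5 forms and C5-Cl9 breaks. The path has a single stage.

Two conventions come next. Bond orders are Wiberg bond orders in the IAO basis. The level is B3LYP-D3(BJ)/ma-def2-SVP (with p functions on hydrogen) in a conductor-like polarizable continuum model of acetonitrile and the energies are given in electronic energy, unless something else is named; a barrier is counted from the complex of the two partners; the geometries were optimised in that medium too.

The atoms to watch on the path are S7, C5 and Cl9: at 2% of the stretch of the path in which the bonds change the electronic energy at B3LYP-D3(BJ)/ma-def2-SVP (with p functions on hydrogen) in a conductor-like polarizable continuum model of acetonitrile is 5.9 kcal/mol above the complex of the two partners, with S7-C5 at 2.99 Å (bond order 0.04), C5-Cl9 at 1.97 Å (0.86).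

Where does the transition state lie? The transition state lies at 48% of the stretch of the path in which the bonds change. Around C5, at 48% of the stretch of the path in which the bonds change the electronic energy at B3LYP-D3(BJ)/ma-def2-SVP (with p functions on hydrogen) in a conductor-like polarizable continuum model of acetonitrile is 17.6 kcal/mol above the complex of the two partners, with S7-C5 at 2.53 Å (bond order 0.38), C5-Cl9 at 2.47 Å (0.38).

How far have the two changing bonds come at that point by their bond orders? The two forming and breaking bonds have made 50% of their change in bond order at the transition state, on average: by that measure (under 40% early, over 60% late) it is central; where it lies on the way, in per cent of the stretch, is another measure.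

How high is the barrier of the step? The calculation gives a barrier of 17.6 kcal/mol in electronic energy above the complex of the two partners at B3LYP-D3(BJ)/ma-def2-SVP (with p functions on hydrogen) in a conductor-like polarizable continuum model of acetonitrile. Beside it stands a barrier of 25.7 kcal/mol in electronic energy above the complex of the two partners at ωB97M-V/def2-TZVP//B3LYP-D3(BJ)/ma-def2-SVP (with p functions on hydrogen) in a conductor-like polarizable continuum model of acetonitrile.

The point at 48% of the stretch of the path in which the bonds change is not the path's end: its energy stands 25.7 kcal/mol above the minimum at the product end of the path. The step as a whole has a reaction energy in electronic energy between the minima at the two ends of the path at B3LYP-D3(BJ)/ma-def2-SVP (with p functions on hydrogen) in a conductor-like polarizable continuum model of acetonitrile that comes to -8.1 kcal/mol.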